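`C/[N+:5]([O-:2])=[CH:3]/C1CC1.CC[C:4]#[C:6]C`

Two bonds have to be made in this step, C3-C6 and O2-C4, and you can read both off the labelled reaction: `C/[N+:5]([O-:2])=[CH:3]/C1CC1.CC[C:4]#[C:6]C>>CC[C:4]1=[C:6](C)[C@@H:3](C2CC2)[N:5](C)[O:2]1`. Which bonds have to give way? As drawn, none is lost outright. C3-N5 drops to a single bond, and C6-C4, a triple bond on the left, stands as a double bond on the right. Look at the product and you find O2, C4, C6, C3 and N5 joined in a ring of five, with an ethyl group on C4, a methyl group on C6, a cyclopropyl group on C3 and a methyl group on N5. The formal charges on N5 and O2 are gone from the right-hand side.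

As drawn, from left to right, this step is a 1,3-dipolar cycloaddition of a nitrone to an alkyne.

At the saddle point, the reacting atoms form a ring of five atoms. That saddle point and the minima on both sides were optimised at B3LYP-D3(BJ)/def2-SVP in the gas phase, and every other level is a single point on those geometries. A barrier always belongs to some level. What does each of the other levels do to it? How high does it stand at each one? And what of the reaction energy?

Unless the sentence names something else, read every energy as electronic energy at B3LYP-D3(BJ)/def2-SVP in the gas phase and every barrier as measured from the separated molecules.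

Start with the shifts, and take the levels by name, one functional after another. Your first stop is B3LYP/6-31G(d). Set against B3LYP-D3(BJ)/def2-SVP, B3LYP/6-31G(d)//B3LYP-D3(BJ)/def2-SVP raises the barrier, counted from the separated molecules, by 8.3 kcal/mol; both barriers are in electronic energy in the gas phase. Next comes a pair that shares one functional across two basis sets, PBE0-D3(BJ)/def2-SVP and PBE0-D3(BJ)/def2-TZVP. Set against B3LYP-D3(BJ)/def2-SVP, PBE0-D3(BJ)/def2-SVP//B3LYP-D3(BJ)/def2-SVP moves the barrier, counted from the separated molecules, by 1.0 kcal/mol: the two values count as about the same; both barriers are in electronic energy in the gas phase. And with the other basis set? Set against B3LYP-D3(BJ)/def2-SVP, PBE0-D3(BJ)/def2-TZVP//B3LYP-D3(BJ)/def2-SVP raises the barrier, counted from the separated molecules, by 3.6 kcal/mol; both barriers are in electronic energy in the gas phase. Two levels remain, each with a functional of its own. Set against B3LYP-D3(BJ)/def2-SVP, M06-2X/def2-TZVP//B3LYP-D3(BJ)/def2-SVP raises the barrier, counted from the separated molecules, by 6.8 kcal/mol; both barriers are in electronic energy in the gas phase. Set against B3LYP-D3(BJ)/def2-SVP, ωB97X-D/def2-TZVP//B3LYP-D3(BJ)/def2-SVP raises the barrier, counted from the separated molecules, by 7.4 kcal/mol; both barriers are in electronic energy in the gas phase.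

Now the barriers themselves, in the same order. Where do you begin? With the geometry's own level, where the calculation has an 11.4 kcal/mol barrier at B3LYP-D3(BJ)/def2-SVP in the gas phase, in electronic energy, above the separated molecules. The first single point gives a 19.7 kcal/mol barrier at B3LYP/6-31G(d)//B3LYP-D3(BJ)/def2-SVP in the gas phase, in electronic energy, above the separated molecules. The pair comes next, with a 10.4 kcal/mol barrier at PBE0-D3(BJ)/def2-SVP//B3LYP-D3(BJ)/def2-SVP in the gas phase, in electronic energy, above the separated molecules. Its partner shows a 15.0 kcal/mol barrier at PBE0-D3(BJ)/def2-TZVP//B3LYP-D3(BJ)/def2-SVP in the gas phase, in electronic energy, above the separated molecules. The remaining two levels give an 18.2 kcal/mol barrier at M06-2X/def2-TZVP//B3LYP-D3(BJ)/def2-SVP in the gas phase, in electronic energy, above the separated molecules and an 18.8 kcal/mol barrier at ωB97X-D/def2-TZVP//B3LYP-D3(BJ)/def2-SVP in the gas phase, in electronic energy, above the separated molecules.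

What about the far end of the path, the product itself? Keep the same order of levels for the reaction energies. On the geometry's own level, the calculation arrives at a reaction energy of -48.1 kcal/mol at B3LYP-D3(BJ)/def2-SVP in the gas phase, in electronic energy, between the separate, relaxed molecules of the two sides. The first single point has a reaction energy of -39.8 kcal/mol at B3LYP/6-31G(d)//B3LYP-D3(BJ)/def2-SVP in the gas phase, in electronic energy, between the separate, relaxed molecules of the two sides. From the pair you get a reaction energy of -55.1 kcal/mol at PBE0-D3(BJ)/def2-SVP//B3LYP-D3(BJ)/def2-SVP in the gas phase, in electronic energy, between the separate, relaxed molecules of the two sides, and then a reaction energy of -48.1 kcal/mol at PBE0-D3(BJ)/def2-TZVP//B3LYP-D3(BJ)/def2-SVP in the gas phase, in electronic energy, between the separate, relaxed molecules of the two sides. The remaining two levels close the list with a reaction energy of -45.3 kcal/mol at M06-2X/def2-TZVP//B3LYP-D3(BJ)/def2-SVP in the gas phase, in electronic energy, between the separate, relaxed molecules of the two sides and a reaction energy of -46.0 kcal/mol at ωB97X-D/def2-TZVP//B3LYP-D3(BJ)/def2-SVP in the gas phase, in electronic energy, between the separate, relaxed molecules of the two sides.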